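`O=c1o[cH:5][c:4](C(F)(F)F)[cH:9][cH:3]1.[CH:2]#[CH:6]>>O=C1O[C@@H:5]2[C:4](C(F)(F)F)=[CH:9][C@H:3]1[CH:2]=[CH:6]2`

`O=c1o[cH:5][c:4](C(F)(F)F)[cH:9][cH:3]1.C1CC1[C:2]#[CH:6]>>O=C1O[C@@H:5]2[C:4](C(F)(F)F)=[CH:9][C@H:3]1[C:2](C1CC1)=[CH:6]2`

As drawn, from left to right, either reaction is a Diels-Alder reaction of a 2-pyrone with an alkyne.

The single change between the two structures is on C2 of the alkyne: the hydrogen member has a hydrogen there, the cyclopropyl member a cyclopropyl ring. The alkyne is ethyne in the hydrogen member and cyclopropylethyne in the cyclopropyl member, and C6, the other alkyne carbon, carries a hydrogen in each. The partner is the same pyrone in each: a six-membered ring of five carbons and one oxygen, with the carbonyl carbon bonded to the ring oxygen. Going round the ring from the carbonyl carbon, the atoms are C3, C9, C4, C5 and the ring oxygen. The trifluoromethyl group stands on C4. C3 and C5 are the two ends of the diene.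

In each member two bonds form, C3-C2 and C5-C6, and no bond breaks. In the ring, C9-C4 rises to a double bond, while C3-C9 and C4-C5 each drop to a single bond. C2-C6, a triple bond in the alkyne, is a double bond in the product. The cyclopropyl ring stands directly on C2, an atom that gains a bond, and that new bond joins C2 to C3.

Each product is a bridged lactone. C3 and C5 are its bridgeheads, and three two-atom bridges link them: C9 and C4, C2 and C6, and the carbonyl carbon with the ring oxygen.

The numbers compared are electronic energies in the gas phase; two barriers that lie 1.0 kcal/mol or less apart count as too close to call; the zero of both barriers is the separated molecules; no structure is optimised anew for either level: the geometries are those of B3LYP-D3(BJ)/def2-SVP.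

At B3LYP-D3(BJ)/def2-SVP, the hydrogen member has a barrier of 18.4 kcal/mol and the cyclopropyl member one of 15.8 kcal/mol: the cyclopropyl member has the lower one, by 2.6 kcal/mol.

The hydrogen member comes to a barrier of 21.5 kcal/mol at B3LYP-D3(BJ)/def2-TZVP, the cyclopropyl member to one of 19.5 kcal/mol: the cyclopropyl member has the lower one, by 2.0 kcal/mol.

The change from B3LYP-D3(BJ)/def2-SVP to B3LYP-D3(BJ)/def2-TZVP moves the hydrogen member's barrier by +3.1 kcal/mol and the cyclopropyl member's by +3.7 kcal/mol; taken as the cyclopropyl member's barrier less the hydrogen member's, the gap is -2.6 kcal/mol at B3LYP-D3(BJ)/def2-SVP and -2.0 kcal/mol at B3LYP-D3(BJ)/def2-TZVP, a move of 0.6 kcal/mol.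

Across 533 counted pairs of 315 reactions in this class, the sizes of the moves have these medians: 3.7 kcal/mol for a barrier, 0.5 kcal/mol for a gap; for eight of ten gaps the move is 1.0 kcal/mol or less; 344 of the pairs have a gap that is called at B3LYP-D3(BJ)/def2-SVP: at B3LYP-D3(BJ)/def2-TZVP the order is kept in 296 of these, turned round in none and too close to call in 48; the count holds this pair too.

With a further pair of the class in view, take the gap at B3LYP-D3(BJ)/def2-SVP as the estimate of the gap at B3LYP-D3(BJ)/def2-TZVP, usually to within 1.0 kcal/mol; a single barrier is another matter: its median move, 3.7 kcal/mol, is at least twice the gap's, 0.5 kcal/mol; none of these numbers says how accurate either level is.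

The gap of this pair moves by 0.6 kcal/mol, which lies within the 1.0 kcal/mol of eight in ten; the order of the two holds, with the cyclopropyl member the lower at B3LYP-D3(BJ)/def2-SVP as at B3LYP-D3(BJ)/def2-TZVP.

How often such an estimate holds was counted on some computed cases of the class; for further cases it may hold less often.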